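`C/[N:1]=[CH:4]/[C:3](Cl)=[CH:7]\[O:8][C:2](C)=O`

How high is the barrier for this acetyl shift, and does the number depend on how we quote it?

It does, so let us go slowly and begin with the drawing. N1 carries a methyl group and a double bond to C4. C4 is joined to C3, which bears the chlorine, and C3 has a double bond to C7. C7 holds O8, and on O8 sits the acetyl carbon C2 with its methyl group and its carbonyl oxygen. As drawn, the step is `C/[N:1]=[CH:4]/[C:3](Cl)=[CH:7]\[O:8][C:2](C)=O>>C[N:1](/[CH:4]=[C:3](/Cl)[CH:7]=[O:8])[C:2](C)=O`. In it, N1-C2 forms and O8-C2 breaks. As drawn, from left to right, this step is a 1,5-shift of an acyl group from oxygen to nitrogen. C4-C3 rises to a double bond and C7-O8 rises to a double bond, while N1-C4 drops to a single bond and C3-C7 drops to a single bond.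

What could one foresee from that alone? The forecaster reasoned that an amide should be a stronger acyl acceptor than an enol ester. It reasoned that the new carbonyl and the push-pull chain of the product should add to that gain. It expected these gains to outweigh the lost imine conjugation, and it judged the step clearly downhill. For the barrier, the forecaster pictured a neutral imine nitrogen attacking an ordinary ester carbonyl. It argued that charge separation would be poorly stabilized in the gas phase. It thought the cyclic arrangement of the chain would be favourable.

Now we need a convention for the numbers. The level is ωB97M-V/def2-TZVP//B3LYP-D3(BJ)/def2-SVP in the gas phase and the energies are given in electronic energy, unless something else is named; a barrier is counted from the reactant at its lowest located minimum. On that convention the saddle point gives a barrier in electronic energy above the reactant at its lowest located minimum at ωB97M-V/def2-TZVP//B3LYP-D3(BJ)/def2-SVP in the gas phase that comes to 15.1 kcal/mol. The blind forecast of 29.0 kcal/mol for the barrier in electronic energy above the reactant at its lowest located minimum at ωB97M-V/def2-TZVP//B3LYP-D3(BJ)/def2-SVP in the gas phase came out 13.9 kcal/mol too high.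

Next, keep the geometries and vary the method. With the saddle point and the minima on both sides kept as optimised at B3LYP-D3(BJ)/def2-SVP, the barrier in electronic energy above the reactant at its lowest located minimum in the gas phase comes to 12.4 kcal/mol at B3LYP-D3(BJ)/def2-SVP, 14.1 kcal/mol at B3LYP-D3(BJ)/def2-TZVP, 14.1 kcal/mol at ωB97X-D/6-311+G(d,p), 15.3 kcal/mol at ωB97X-D/def2-TZVP and 15.1 kcal/mol at ωB97M-V/def2-TZVP. Each of these can also be read against the geometry's own level. Starting with the basis set alone, in electronic energy in the gas phase, the change from B3LYP-D3(BJ)/def2-SVP to B3LYP-D3(BJ)/def2-TZVP//B3LYP-D3(BJ)/def2-SVP raises the barrier, counted from the reactant at its lowest located minimum, by 1.7 kcal/mol. Moving to another functional and a Pople basis set, in electronic energy in the gas phase, the change from B3LYP-D3(BJ)/def2-SVP to ωB97X-D/6-311+G(d,p)//B3LYP-D3(BJ)/def2-SVP raises the barrier, counted from the reactant at its lowest located minimum, by 1.7 kcal/mol. With that same functional and the other basis set, in electronic energy in the gas phase, the change from B3LYP-D3(BJ)/def2-SVP to ωB97X-D/def2-TZVP//B3LYP-D3(BJ)/def2-SVP raises the barrier, counted from the reactant at its lowest located minimum, by 2.9 kcal/mol.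

Where does the step lead? The path ends with a -5.0 kcal/mol reaction energy in electronic energy between the minima at the two ends of the path at ωB97M-V/def2-TZVP//B3LYP-D3(BJ)/def2-SVP in the gas phase. The same minima give a -7.0 kcal/mol reaction energy in electronic energy between the minima at the two ends of the path at B3LYP-D3(BJ)/def2-SVP in the gas phase. The two sides show a -5.8 kcal/mol reaction energy in electronic energy between the separate, relaxed molecules of the two sides at ωB97M-V/def2-TZVP//B3LYP-D3(BJ)/def2-SVP in the gas phase. The blind forecast of -14.0 kcal/mol for the reaction energy in electronic energy between the separate, relaxed molecules of the two sides at ωB97M-V/def2-TZVP//B3LYP-D3(BJ)/def2-SVP in the gas phase came out 8.2 kcal/mol too low.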